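The 4-methoxyphenyl member: `COc1ccc([C:7]2=[CH:1][CH2:3][O:5][C:4](=O)[CH2:2]2)cc1>>COc1ccc([C:7]([CH:1]=[CH2:3])=[CH2:2])cc1.O=[C:4]=[O:5]`. The hydrogen member: `O=[C:4]1[CH2:2][CH:7]=[CH:1][CH2:3][O:5]1>>O=[C:4]=[O:5].[CH2:2]=[CH:7][CH:1]=[CH2:3]`. Taken from left to right as drawn, the one reaction is a retro-hetero-Diels-Alder loss of carbon dioxide from a 3,6-dihydro-2-pyranone to a diene and so is the other.

In the 4-methoxyphenyl member and the hydrogen member alike, the left-hand side is a single molecule with a six-membered ring, read round as C7, C1, C3, O5, C4, C2 and back to C7. C4 bears a carbonyl oxygen, and C7 and C1 are joined by the ring's one carbon-carbon double bond. The right-hand side of each member holds two molecules: carbon dioxide, made up of C4, O5 and that carbonyl oxygen, and an open-chain diene with the carbon chain C2, C7, C1, C3. The bond changes are the same in both members. C2-C4 breaks and C3-O5 breaks. O5-C4 rises to a double bond. C2-C7 rises to a double bond, and C1-C3 rises to a double bond. C7-C1 drops to a single bond. The one group that differs stands on C7, on both sides of each reaction: a hydrogen atom in the hydrogen member, a 4-methoxyphenyl group, joined through a benzene ring carbon, in the 4-methoxyphenyl member. The group thus sits directly on an atom whose bonds change, and that atom is next to C2, which loses its bond to C4. In the diene, C7 is an inner carbon of the chain. The methoxy group stands further off, on the benzene ring carbon opposite the attachment to C7.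

In the solvent model no structure is relaxed again: reactants and products stand as optimised in the gas phase; which member has the lower, that is the more negative, reaction energy is said only for differences above 1.0 kcal/mol; only the medium changes; the reaction energies stay electronic and at B3LYP-D3(BJ)/def2-SVP; right-hand side less left-hand side, taken between the separate, relaxed molecules of the two sides: that is either member's reaction energy. For the reaction energy in the gas phase the calculation returns 4.6 kcal/mol for the 4-methoxyphenyl member and 1.4 kcal/mol for the hydrogen member: a difference of 3.2 kcal/mol, and the hydrogen member lies lower. The 4-methoxyphenyl member has a reaction energy of 8.7 kcal/mol in a conductor-like polarizable continuum model of acetonitrile, the hydrogen member one of 5.1 kcal/mol; the hydrogen member's reaction energy is the lower of the two, by 3.6 kcal/mol. The difference, the hydrogen member's reaction energy less the 4-methoxyphenyl member's, is itself a reaction energy: that of a formal exchange, the hydrogen member's reaction run forwards and the 4-methoxyphenyl member's run backwards. From the gas phase to the conductor-like model of acetonitrile, +4.1 kcal/mol is the shift of the 4-methoxyphenyl member's reaction energy and +3.7 kcal/mol that of the hydrogen member's; the difference reads -3.2 kcal/mol in the gas phase and -3.6 kcal/mol in the conductor-like model of acetonitrile and so changes by 0.4 kcal/mol. From 247 reactions of this class 300 pairs were formed and counted: this change of medium shifts a reaction energy by 3.2 kcal/mol and the difference within a pair by 0.5 kcal/mol, median sizes; in eight pairs out of ten the difference changes by at most 1.0 kcal/mol; 215 pairs can be ranked in the gas phase, and in the conductor-like model of acetonitrile the ranking is unchanged in 198, reversed in 1 and lost, as too close, in 16; this pair is part of that count. Looking ahead to the next pair of this class, the difference in the conductor-like model of acetonitrile can be put equal to the one in the gas phase, a rule that is off by 1.0 kcal/mol or less eight times out of ten; the ranking is kept in 198 of 215 ranked pairs; single reaction energies are shifted at least twice as much, 3.2 kcal/mol against 0.5 kcal/mol in the median; the 1.0 kcal/mol reflects how the differences scatter, not how accurate the continuum model is. Held against that rule, this pair's difference changes by 0.4 kcal/mol, within the rule's 1.0 kcal/mol; the ranking is the same both times: the hydrogen member lies lower in the gas phase and in the conductor-like model of acetonitrile.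

How often such an estimate holds was counted on some computed cases of the class; for further cases it may hold less often.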